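`CC(C)[C@@:7]([CH:3](C)C)([O-:1])[CH:8]=[O:5]`

Start with what has to happen: C3-C8 has to be made, and C7-C3 has to be broken. Here is the step as drawn, with labels on the reacting atoms: `CC(C)[C@@:7]([CH:3](C)C)([O-:1])[CH:8]=[O:5]>>CC(C)[C:7](=[O:1])[C@H:8]([CH:3](C)C)[O-:5]`. Read the left side with me. C7 carries four things: O1, which bears the negative charge; an isopropyl group without a label; a second isopropyl group, joined through its C3; and C8, the aldehyde carbon, double-bonded to O5. Now the right side. C3 is joined to C8, which also carries O5 and a hydrogen, and the negative charge stands on O5. C7 is a ketone carbon there, double-bonded to O1 and still joined to C8 and to the unlabelled isopropyl group. Keep the isopropyl group of C3 in view: its two methyl groups stay on C3 on both sides of the arrow. You can also see from the drawing that O1-C7 rises to a double bond and C8-O5 drops to a single bond.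

As drawn, from left to right, this step is an alpha-ketol rearrangement of an alkoxide, a carbon group passing from the carbinol carbon to the carbonyl carbon.

You have the structures now, so let us walk along the path from the reactant end to the product end. What follows is electronic energy at B3LYP-D3(BJ)/ma-def2-SVP (with p functions on hydrogen) in a conductor-like polarizable continuum model of water wherever nothing else is named, with each barrier counted from the minimum at the reactant end of the path; the geometries were optimised in that medium too. By bond order is meant the Wiberg bond order in the IAO basis, by charge the IAO charge.

Look at C3, with C7 on one side and C8 on the other. 3% into the stretch of the path in which the bonds change, the electronic energy at B3LYP-D3(BJ)/ma-def2-SVP (with p functions on hydrogen) in a conductor-like polarizable continuum model of water stands at 4.2 kcal/mol above the minimum at the reactant end of the path; C3-C8 is 2.38 Å long (bond order 0.05), C7-C3 is 1.67 Å long (0.83).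

Where on this path does the transition state lie? The transition state lies at 42% of the stretch of the path in which the bonds change. And how far have the bond changes come at that point? Judged by how far the bond changes have come at the transition state, 44% on average (under 40% early, over 60% late), the transition state is central; the per cent of the stretch says where it lies on the way, which is another measure. How high is the climb to that point? The calculation finds a barrier of 13.3 kcal/mol in electronic energy above the minimum at the reactant end of the path at B3LYP-D3(BJ)/ma-def2-SVP (with p functions on hydrogen) in a conductor-like polarizable continuum model of water. Beside it stands a barrier of 18.3 kcal/mol in electronic energy above the minimum at the reactant end of the path at ωB97M-V/def2-TZVP//B3LYP-D3(BJ)/ma-def2-SVP (with p functions on hydrogen) in a conductor-like polarizable continuum model of water.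

Now the two bonds at C3: do C7-C3 and C3-C8 change at the same moment, or one after the other? Along the path C3-C8 lags behind C7-C3. Which of them has come further at the transition state? C7-C3 is further along than C3-C8 at the transition state.

Now return to C3 and read C3-C8 and C7-C3 once more. 50% into the stretch of the path in which the bonds change, the electronic energy at B3LYP-D3(BJ)/ma-def2-SVP (with p functions on hydrogen) in a conductor-like polarizable continuum model of water stands at 13.1 kcal/mol above the minimum at the reactant end of the path; C3-C8 is 2.17 Å long (bond order 0.36), C7-C3 is 2.17 Å long (0.31). The point at 50% of that stretch is not the path's end: its energy stands 20.0 kcal/mol above the minimum at the product end of the path. The computed step has a reaction energy of -6.9 kcal/mol in electronic energy between the minima at the two ends of the path at B3LYP-D3(BJ)/ma-def2-SVP (with p functions on hydrogen) in a conductor-like polarizable continuum model of water.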